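The forecaster in this case could see the structures, the bonds that change, the level of theory and the medium. What it could not see was any number from the calculation: no energy, no length, nothing on the form of the saddle point. Each of those had to be reasoned from the drawing alone. The drawing is this: `CS[C@H]1[C@@H](C)[C@@H:1]2[C:4](=O)[O:6][C@H:8]1[CH:3]=[CH:7]2>>O=[C:4]=[O:6].CS[C@H]1[C@@H](C)[CH:1]=[CH:7][CH:3]=[CH:8]1`. The step drawn here, read from left to right, is a retro-Diels-Alder loss of carbon dioxide from the bicyclic adduct of a 2-pyrone and an alkene.

Read as drawn, the reactant is a bicycle whose bridgehead carbons are C1 and C8. Three bridges of two atoms each link them. One is the ester bridge: C4 carries the carbonyl oxygen and is bonded to C1 and to O6, and O6 is bonded to C8. The second is the unsaturated bridge, in which C7 is bonded to C1, C3 is bonded to C8, and C3 and C7 share a double bond. The third is saturated; it bears a methyl group on the carbon next to C1 and a methylthio group on the carbon next to C8. Two bonds break, C1-C4 and C8-O6. C1-C7 and C3-C8 each rise to a double bond, C7-C3 drops to a single bond, and O6-C4 rises to a double bond. Carbon dioxide, `O=C=O`, is one product. The other, `CS[C@@H]1C=CC=C[C@@H]1C`, is a six-membered ring with two conjugated double bonds.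

The forecaster thought carbon dioxide a very poor partner for a diene, and it reasoned that the loss of carbon dioxide should be strongly exothermic. The forecaster reasoned that this release should keep the barrier from climbing higher. The forecaster judged the carbon-oxygen bond to be polar and the carbon-carbon bond to be less so. The forecaster expected C1-C4 to be partly broken at the transition state and C8-O6 to be the longer of the two. The forecaster expected the exothermicity to pull the transition state early and the bond stretching to offset that pull, and it concluded that the transition state would be central.

The calculation now takes over, one question at a time, and the energy of the step comes first. What follows is electronic energy at ωB97M-V/def2-TZVP on geometries from B3LYP-D3(BJ)/def2-SVP in the gas phase, with each barrier counted from the reactant at its lowest located minimum, wherever nothing else is named. For the overall step the calculation gives a reaction energy of -4.2 kcal/mol at ωB97M-V/def2-TZVP//B3LYP-D3(BJ)/def2-SVP in the gas phase, in electronic energy, between the separate, relaxed molecules of the two sides. How high does the saddle point stand? Level after level on the same structures (the saddle point and the minima on both sides, from B3LYP-D3(BJ)/def2-SVP), the barrier in electronic energy above the reactant at its lowest located minimum in the gas phase reads 31.6 kcal/mol at B3LYP-D3(BJ)/def2-SVP, 41.5 kcal/mol at M06-2X/6-31G(d), 39.8 kcal/mol at M06-2X/def2-TZVP, 37.2 kcal/mol at PBE0-D3(BJ)/def2-SVP and 39.4 kcal/mol at ωB97M-V/def2-TZVP. The blind forecast of 30.0 kcal/mol for the barrier in electronic energy above the reactant at its lowest located minimum at ωB97M-V/def2-TZVP//B3LYP-D3(BJ)/def2-SVP in the gas phase proved 9.4 kcal/mol too low.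

The geometry of the saddle point is the next matter. The optimised structure has a single imaginary frequency of 458i cm-1, and the path runs in one stage. Two lengths were at stake, one for each breaking bond. The path starts with C1-C4 measuring 1.53 Å at the reactant end of the path and arrives at C1-C4 measuring 1.76 Å at the transition state. The forecast of 2.15 Å for C1-C4 proved 0.39 Å too long. At the other breaking bond the path runs from C8-O6 measuring 1.45 Å at the reactant end of the path to C8-O6 measuring 2.22 Å at the transition state. The forecast of 2.25 Å for C8-O6 proved 0.03 Å too long, which counts as a hit.

The lengths are one measure of the saddle point, and the bond orders are a second. For these, the charges are IAO charges and the bond orders are of Wiberg's kind, in the IAO basis, at B3LYP-D3(BJ)/def2-SVP. The bond order of C1-C4 at the transition state, 0.62, is larger than that of C8-O6, 0.25. The remaining bonds of the reacting frame are the next to read. The carbon skeleton of the new diene shows C1-C7 with a bond order of 1.26 at the transition state, C3-C8 with a bond order of 1.41 and C7-C3 with a bond order of 1.45. The departing unit has O6-C4 with a bond order of 1.50. The imaginary mode gives a further view of the two breaking bonds. Of the stretching of the two breaking bonds in the imaginary mode, C1-C4 makes up 60%.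

The last question concerns the position of the saddle point on the path as a whole. C1-C4 has covered 35% of the way to its product bond order at the transition state, and C8-O6 has covered 73% of the way to its product bond order. Along the path C1-C4 lags behind C8-O6. The two breaking bonds have made 54% of their change in bond order on average at the transition state, with a synchronicity of 0.65 at the transition state. The blind forecast that the transition state would be central holds: this is a central transition state.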